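What sits on the reacting atoms can be read straight off `C[C:6]1(O)[C:4](=O)[O:8][C:2]1(C)C>>C[C:6](O)=[C:2](C)C.O=[C:4]=[O:8]`: C6 carries a methyl group and a hydroxyl group, C2 carries two methyl groups, C4 carries a carbonyl oxygen, and O8 is bonded to C4 and C2 alone. The steps of one class all share one pattern of changing bonds between the same elements; in this step a carbon-carbon bond breaks, a carbon-oxygen bond breaks, a carbon-carbon single bond becomes a double bond and a carbon-oxygen single bond becomes a double bond; the members are steps that start from one molecule, taken from two public data sets and computed anew. Membership goes by the changing bonds and by which of them share an atom, not by what else the molecule bears; the largest member has 9 non-hydrogen atoms.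

What is the reactant? It is a lactone with a four-membered ring. The ring runs C6, C4, O8, C2 and back to C6, with C4 as the carbonyl carbon of the ester group and O8 as its ring oxygen. Neither C2 nor C6 bears a hydrogen atom.

Which bonds are lost? C6-C4 breaks, parting the carbonyl carbon from the carbon that bears the hydroxyl group. C2-O8 breaks as well, parting the ring oxygen from the carbon with the two methyl groups.

What comes out? Two molecules. C6-C2 rises to a double bond, which makes one product an enol, its hydroxyl group now on the double-bonded C6. C4-O8 rises to a double bond, and C4, bonded now to its two oxygens alone, leaves as carbon dioxide.

Gas phase, electronic energies, barriers from the minimum at the reactant end of the path; the geometries come from B3LYP-D3(BJ)/def2-SVP.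

-1.0 kcal/mol: by so much this step's barrier moves from B3LYP/def2-SVP, 30.5 kcal/mol, to B3LYP-D3(BJ)/def2-SVP, 29.5 kcal/mol. Eight of ten of the 99 steps of its class computed alike show a move between -0.8 kcal/mol and -0.2 kcal/mol, with a median of -0.5 kcal/mol: this step lies under the lower end of that span. The barrier at B3LYP-D3(BJ)/def2-SVP of a next step computed alike is estimated by its barrier at B3LYP/def2-SVP with the class's median added, give or take 0.3 kcal/mol: in the class itself that held for eight of ten or more of the steps. With nothing added this step's barriers at B3LYP/def2-SVP and at B3LYP-D3(BJ)/def2-SVP lie 1.0 kcal/mol apart; adding the median gives 30.0 kcal/mol and leaves 0.5 kcal/mol: outside the allowance. This step is one of the 99 steps counted.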